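In `CC(C)O[C:3]1=[C:1](C)[CH2:4][S:6](=O)(=O)[CH2:7]1>>CC(C)O[C:3]([C:1](C)=[CH2:4])=[CH2:7].O=[S:6]=O`, the bonds to break are C7-S6 and C4-S6. As drawn, from left to right, this step is a cheletropic loss of sulfur dioxide from a 3-sulfolene to a diene. The reactant `C[C:1]1=[C:3](OC(C)C)[CH2:7][S:6](=O)(=O)[CH2:4]1` is a five-membered ring of four carbon atoms and one sulfur atom. Within that ring C3 and C1 carry the one carbon-carbon double bond, and each of them is joined to a methylene carbon, C3 to C7 and C1 to C4. Those two methylene carbons are the ring neighbours of S6, which also bears two doubly bonded oxygen atoms. C3 carries an isopropoxy group through its oxygen, and C1 carries a methyl group. On the product side the ring is gone and two molecules stand apart. One is the open chain `[CH2:4]=[C:1](C)[C:3](=[CH2:7])OC(C)C`, in which C7-C3 rises to a double bond, C1-C4 rises to a double bond and C3-C1 drops to a single bond. C7 and C4 are the two ends of that chain. The other is `O=[S:6]=O`, S6 with its two oxygen atoms. The drawing has no bond between a pair of atoms that were unbonded in the reactant. Only the level of the energy changes: the geometries are those of B3LYP-D3(BJ)/def2-SVP; the energies are electronic, in the gas phase; by reaction energy is meant the difference between the separate, relaxed molecules of the two sides. This step's reaction energy reads 0.7 kcal/mol at B3LYP/def2-SVP and 8.2 kcal/mol at B3LYP-D3(BJ)/def2-SVP; that is a shift of +7.5 kcal/mol. In this class, with 493 steps counted, the shift has its median at +7.6 kcal/mol; +6.3 kcal/mol to +10.1 kcal/mol holds eight of ten; among those counted, this step lies inside that span. For a further step in this class, add 7.6 kcal/mol to the value at B3LYP/def2-SVP, and the result estimates its reaction energy at B3LYP-D3(BJ)/def2-SVP, with a margin of 2.5 kcal/mol, as far as that span reaches from the median; that margin is on the change of level alone. This step by the rule: 0.7 kcal/mol plus 7.6 kcal/mol comes to 8.3 kcal/mol; the value computed at B3LYP-D3(BJ)/def2-SVP is 8.2 kcal/mol, 0.1 kcal/mol away, inside the margin. B3LYP-D3(BJ)/def2-SVP puts this step's reaction energy too low: on the same geometries ωB97M-V/def2-TZVP gives +16.9 kcal/mol.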